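Bonds to make, reading `C[N-:3][N+:2]#[C:5]c1ccc(C#N)cc1.COC(=O)[C:9]#[N:1]>>COC(=O)[c:9]1[n:3](C)[n:2][c:5](-c2ccc(C#N)cc2)[n:1]1` from left to right: C5-N1 and N3-C9. As drawn, from left to right, this step is a 1,3-dipolar cycloaddition of a nitrile imine to a cyano group.

The nitrile imine is an open chain of three atoms, C5, N2 and N3, with a triple bond C5-N2 and a single bond between N2 and N3. N2 bears the positive formal charge and N3 the negative one. N3 carries a methyl group. C5, at the other end of the chain, carries a benzene ring, and that ring has a cyano group of its own, para to C5.

The second reactant is a methyl ester with a cyano group on its carbonyl carbon. C9 is the cyano carbon and N1 the cyano nitrogen, joined by a triple bond; C9 is attached straight to the ester group, and N1 is a terminal atom.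

The product is one neutral molecule built on a five-membered ring of three nitrogens and two carbons. Going round it: C9, N3, N2, C5, N1, back to C9. No pair of bonded atoms comes apart on the way there. C5-N2 and N1-C9, both triple on the left, are aromatic ring bonds on the right. N3 has three bonds in the product, to its methyl group, N2 and C9, and the formal charges on N2 and N3 are gone. The methyl group on N3 and the ester group on C9 stand on neighbouring ring atoms, and C5, between N1 and N2, holds the cyano-bearing benzene ring.

The comparison is of electronic energies in the gas phase; each reaction energy is taken between the separate, relaxed molecules of the two sides; one set of geometries, optimised at B3LYP-D3(BJ)/def2-SVP, serves both levels. This step's reaction energy reads -95.2 kcal/mol at M06-2X/def2-TZVP and -99.3 kcal/mol at ωB97M-V/def2-TZVP: the reaction energy shifts by -4.1 kcal/mol. For this class (76 counted steps), shifts run from -3.8 kcal/mol to -1.9 kcal/mol in eight cases of ten, with a median of -2.8 kcal/mol; among those counted, this step lies under that span. On a further step of the class, take 2.8 kcal/mol off its reaction energy at M06-2X/def2-TZVP to estimate the one at ωB97M-V/def2-TZVP, with a margin of 1.0 kcal/mol, that span's farthest reach from its median; the margin is on the shift between the two levels alone, not on how accurate either level is. On this step: -95.2 kcal/mol less 2.8 kcal/mol gives -98.0 kcal/mol; the value computed at ωB97M-V/def2-TZVP is -99.3 kcal/mol, 1.3 kcal/mol away, outside the margin; the rule aside, 4.1 kcal/mol separates the value at M06-2X/def2-TZVP from the value at ωB97M-V/def2-TZVP.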